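Start with the groups you can read off the drawing at the reacting atoms: `CC(C)O[C:4](=[O:3])[CH:9]=[C:2]=[O:5].COC[CH:6]=[O:7]>>COC[C@H:6]1[O:3][C:4](OC(C)C)=[CH:9][C:2](=[O:5])[O:7]1`. As drawn, from left to right, this step is a [4+2] cycloaddition of an alpha-oxoketene with a carbonyl compound to a 1,3-dioxin-4-one.

What are you looking at on the left? One molecule is `CC(C)O[C:4](=[O:3])[CH:9]=[C:2]=[O:5]`: a ketene unit, with C2 double-bonded to O5 and to C9. C9 carries one hydrogen and is joined to C4, the carbonyl carbon of an isopropyl ester, and O3 is the carbonyl oxygen of that ester. The other molecule is methoxyacetaldehyde, `COC[CH:6]=[O:7]`: C6 is its aldehyde carbon, bearing one hydrogen and a methoxymethyl group, and O7 is its carbonyl oxygen. And on the right? One molecule, `COC[C@@H:6]1[O:7][C:2](=[O:5])[CH:9]=[C:4](OC(C)C)[O:3]1`, with a six-membered ring of C6, O3, C4, C9, C2 and O7. Which bonds are new? O3-C6 and C2-O7 form. Does any pair of atoms come apart? None does; the rest of the change lies in the drawn bond orders. C6-O7 drops to a single bond, O3-C4 drops to a single bond, and C9-C2 drops to a single bond, while C4-C9 rises to a double bond. What does C6 look like now? It stands between the two ring oxygens and is drawn as a stereocentre.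

All energies are electronic energies in the gas phase; both levels are run on one set of geometries, from B3LYP-D3(BJ)/def2-SVP; each reaction energy is taken between the separate, relaxed molecules of the two sides. For this step the calculation gives a reaction energy of -17.3 kcal/mol at B3LYP/def2-SVP and of -22.5 kcal/mol at B3LYP-D3(BJ)/def2-SVP; the shift is -5.2 kcal/mol. In this class, with 473 steps counted, shifts run from -7.6 kcal/mol to -4.3 kcal/mol in eight cases of ten, with a median of -6.1 kcal/mol; this step is among those counted and lies inside that span. On a further step of the class, the class's rule gives its reaction energy at B3LYP-D3(BJ)/def2-SVP as the one at B3LYP/def2-SVP less 6.1 kcal/mol, give or take 1.8 kcal/mol, as far as that span reaches from the median; the margin tells how well the one level can stand in for the other in this class, not how accurate either is. This step by the rule: -17.3 kcal/mol less 6.1 kcal/mol comes to -23.4 kcal/mol; the calculation at B3LYP-D3(BJ)/def2-SVP has -22.5 kcal/mol; the difference, 0.9 kcal/mol, is inside the margin.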